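Which bonds change in the reaction `Fc1cc(F)cc([C:1](/[CH:5]=[CH:7]\[CH:2]=[CH2:3])=[CH2:9])c1>>Fc1cc(F)cc([C:1]2=[CH:5][CH:7]=[CH:2][CH2:3][CH2:9]2)c1`, what stands on the reacting atoms, and what is the barrier of this step?

C3-C9 is the bond to be made, and it forms between the two methylene ends of the chain. C1-C9 drops to a single bond, C7-C5 drops to a single bond, and C3-C2 drops to a single bond; C5-C1 rises to a double bond, and C2-C7 rises to a double bond. The step drawn here, read from left to right, is a 6 pi electrocyclic ring closure.

The reactant is an open chain of six carbon atoms in the sequence C9, C1, C5, C7, C2, C3, with double bonds at C1-C9, C5-C7 and C2-C3 and single bonds at C1-C5 and C2-C7. C9 and C3 each carry two hydrogen atoms and nothing else. C5, C7 and C2 each carry one hydrogen atom. C1 carries the one substituent of the chain, a phenyl ring with two fluorine atoms, both meta to the ring carbon bonded to C1. As drawn, C1 and C2 stand cis across the C5-C7 double bond. The phenyl ring and its fluorine atoms stay outside the list of changing bonds.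

The product holds a new six-membered ring of C1, C5, C7, C2, C3 and C9, closed by C3-C9. C3 and C9 are now ring methylene groups, C5, C7 and C2 keep one hydrogen atom each, and C1 carries the difluorophenyl ring.

Gas phase, electronic energies, barriers from the reactant at its lowest located minimum; the geometries come from B3LYP-D3(BJ)/def2-SVP. This step's barrier reads 24.3 kcal/mol at B3LYP/def2-SVP and 23.8 kcal/mol at B3LYP-D3(BJ)/def2-SVP, a move by -0.5 kcal/mol. Over 171 steps of the class, computed alike, that change has a median of -1.5 kcal/mol; its middle eight tenths run from -3.3 kcal/mol to -1.0 kcal/mol: this step lies over the upper end of that span. For a next step of this class computed alike: add the class's median to the barrier at B3LYP/def2-SVP and allow for 1.8 kcal/mol: so near the sum came to the barrier at B3LYP-D3(BJ)/def2-SVP in eight of ten or more of these steps. On this step itself 24.3 kcal/mol with the median added gives 22.8 kcal/mol, 1.0 kcal/mol from the 23.8 kcal/mol at B3LYP-D3(BJ)/def2-SVP: within that allowance.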